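Start with the groups on the reacting atoms in the reaction as drawn, `C[N-:7][N+:3]#[C:1]C(F)(F)F.CC[C:2]#[C:9]C>>CC[c:2]1[c:1](C(F)(F)F)[n:3][n:7](C)[c:9]1C`. The step drawn here, read from left to right, is a 1,3-dipolar cycloaddition of a nitrile imine to an alkyne.

The nitrile imine, `C[N-:7][N+:3]#[C:1]C(F)(F)F`, has a chain of three reacting atoms: C1, N3 and N7. At one end, N7 carries a methyl group and the formal negative charge. In the middle, N3 carries the formal positive charge and has no substituent, being bonded to C1 and N7 alone. At the other end, C1 carries a trifluoromethyl group, so the three fluorines stand on the carbon next to C1. C1-N3 is drawn as a triple bond and N3-N7 as a single bond.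

The alkyne, `C[C:9]#[C:2]CC`, reacts at its triple bond, C2-C9. C2 carries an ethyl group and C9 a methyl group, and neither alkyne carbon has a hydrogen on it. The two ends of the alkyne therefore carry different groups, and the drawing pairs them in one specific way.

Two bonds form. C1-C2 joins the carbon with the trifluoromethyl group to the carbon with the ethyl group. N7-C9 joins the nitrogen with the methyl group to the alkyne carbon with the methyl group. No bond breaks. C1-N3 and C2-C9 are triple bonds on the left, and on the right, written with alternating bonds, each is a double bond.

The product is a neutral pyrazole, a five-membered ring closed by the two new bonds. Each ring carbon keeps its group, and N3 still has no substituent.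

Counted from the separated molecules; in this class two molecules meet at the saddle point; all at B3LYP-D3(BJ)/def2-SVP in the gas phase, the geometries and harmonic frequencies too. Zero-point energy is what a molecule's vibrations keep at absolute zero; a barrier takes in its change from starting point to saddle point. A correction of +0.8 kcal/mol leads from 5.0 kcal/mol in electronic energy to 5.8 kcal/mol with zero-point energy. 108 reactions of the class are counted: their median correction is +0.8 kcal/mol, and four of five run from +0.5 kcal/mol to +1.1 kcal/mol. What to try on a further reaction of the class: add 0.8 kcal/mol, allow a margin of 0.3 kcal/mol; at least four cases in five stayed inside that. Here: 5.0 kcal/mol plus 0.8 kcal/mol makes 5.8 kcal/mol, against 5.8 kcal/mol computed: 0.0 kcal/mol apart, inside the margin.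

How often such an estimate holds was counted on some computed cases of the class; for further cases it may hold less often.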